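The step is drawn as `CS(=O)(=O)[N:3]=[N+:9]=[N-:2].c1cc([C:8]#[CH:5])ccn1>>CS(=O)(=O)[n:3]1[n:9][n:2][c:8](-c2ccncc2)[cH:5]1`. On the left, N3 carries a methylsulfonyl group, N9 stands next to it at the centre of the chain of three nitrogens, and N2 is the bare end of that chain. In the other molecule, C8 carries a pyridine ring, joined at the ring carbon opposite the ring nitrogen, and C5 carries a single hydrogen. On the right, all five of these atoms stand in a five-membered ring. Two bonds form: N3-C5 joins the nitrogen with the sulfonyl group to the carbon with the hydrogen, and N2-C8 joins the bare nitrogen end to the carbon with the pyridine ring. The step drawn here, read from left to right, is a 1,3-dipolar cycloaddition of an azide to an alkyne. The saddle point and the minima on both sides were optimised at B3LYP-D3(BJ)/def2-SVP in the gas phase, and every other level here is a single point on those geometries. How high does the barrier stand at each level, and how far apart do the levels put it? What reaction energy belongs to each level?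

The setting, unless another is named: electronic energy, B3LYP-D3(BJ)/def2-SVP, the gas phase, with a barrier measured from the separated molecules. In the calculation, level after level on the same structures (the saddle point and the minima on both sides, from B3LYP-D3(BJ)/def2-SVP), the barrier in electronic energy above the separated molecules in the gas phase reads 14.6 kcal/mol at B3LYP-D3(BJ)/def2-SVP, 19.8 kcal/mol at B3LYP/6-31G(d), 19.6 kcal/mol at M06-2X/6-311+G(d,p), 23.1 kcal/mol at M06-2X/def2-TZVP, 20.4 kcal/mol at ωB97M-V/def2-TZVP and 19.9 kcal/mol at ωB97X-D/6-311+G(d,p).

Now the reaction energies, taken in that sequence of levels. The geometry's own level assigns the step a reaction energy of -68.8 kcal/mol between the separate, relaxed molecules of the two sides, in electronic energy at B3LYP-D3(BJ)/def2-SVP in the gas phase. The opening single point gives a reaction energy of -62.8 kcal/mol between the separate, relaxed molecules of the two sides, in electronic energy at B3LYP/6-31G(d)//B3LYP-D3(BJ)/def2-SVP in the gas phase. Two single points then share one functional across two basis sets: they give a reaction energy of -67.3 kcal/mol between the separate, relaxed molecules of the two sides, in electronic energy at M06-2X/6-311+G(d,p)//B3LYP-D3(BJ)/def2-SVP in the gas phase and a reaction energy of -63.6 kcal/mol between the separate, relaxed molecules of the two sides, in electronic energy at M06-2X/def2-TZVP//B3LYP-D3(BJ)/def2-SVP in the gas phase. The remaining pair of single points gives a reaction energy of -67.1 kcal/mol between the separate, relaxed molecules of the two sides, in electronic energy at ωB97M-V/def2-TZVP//B3LYP-D3(BJ)/def2-SVP in the gas phase and a reaction energy of -69.0 kcal/mol between the separate, relaxed molecules of the two sides, in electronic energy at ωB97X-D/6-311+G(d,p)//B3LYP-D3(BJ)/def2-SVP in the gas phase.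

The shifts of the barrier against the geometry's own level come in the same sequence. For the opening single point, from B3LYP-D3(BJ)/def2-SVP to B3LYP/6-31G(d)//B3LYP-D3(BJ)/def2-SVP the barrier, counted from the separated molecules, rises by 5.2 kcal/mol; both barriers are in electronic energy in the gas phase. The next two levels use one functional with two basis sets. With the first of these, from B3LYP-D3(BJ)/def2-SVP to M06-2X/6-311+G(d,p)//B3LYP-D3(BJ)/def2-SVP the barrier, counted from the separated molecules, rises by 5.0 kcal/mol; both barriers are in electronic energy in the gas phase. With the second, from B3LYP-D3(BJ)/def2-SVP to M06-2X/def2-TZVP//B3LYP-D3(BJ)/def2-SVP the barrier, counted from the separated molecules, rises by 8.5 kcal/mol; both barriers are in electronic energy in the gas phase. The remaining two levels each bring a functional of their own. For the first of that pair, from B3LYP-D3(BJ)/def2-SVP to ωB97M-V/def2-TZVP//B3LYP-D3(BJ)/def2-SVP the barrier, counted from the separated molecules, rises by 5.8 kcal/mol; both barriers are in electronic energy in the gas phase. For the second, from B3LYP-D3(BJ)/def2-SVP to ωB97X-D/6-311+G(d,p)//B3LYP-D3(BJ)/def2-SVP the barrier, counted from the separated molecules, rises by 5.3 kcal/mol; both barriers are in electronic energy in the gas phase.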